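`C[SiH:6](C)[CH2:7]/[CH:8]=[CH:2]/[N+](=O)[O-]`

We have one bond to make, Si6-C2, and one to break, Si6-C7, and here is the step on the board: `C[SiH:6](C)[CH2:7]/[CH:8]=[CH:2]/[N+](=O)[O-]>>C[SiH:6](C)[C@H:2]([N+](=O)[O-])[CH:8]=[CH2:7]`. As drawn, from left to right, this step is a 1,3-silyl shift of an allylsilane.

Let us read the left side, `C[SiH:6](C)[CH2:7]/[CH:8]=[CH:2]/[N+](=O)[O-]`, atom by atom. Si6 carries two methyl groups and a hydrogen, and its fourth bond goes to the methylene carbon C7. C7 is joined by a single bond to C8, C8 is joined by a double bond to C2, and C2 bears the nitro group. That group is drawn with a positive nitrogen and a negative oxygen on both sides of the arrow, and none of its bonds has to change.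

Now the right side, `[CH2:7]=[CH:8][C@@H:2]([N+](=O)[O-])[SiH:6](C)C`. Si6 keeps its two methyl groups and its hydrogen, and its fourth bond now goes to C2, which also keeps the nitro group. As drawn, C8-C2 drops to a single bond and C7-C8 rises to a double bond, so C7 is the terminal carbon of a vinyl group. The silicon atom has moved from one end of the three-carbon chain of C7, C8 and C2 to the other end.

We fix our terms for the walk along the path. The level is B3LYP-D3(BJ)/def2-SVP in the gas phase and the energies are given in electronic energy, unless something else is named; a barrier is counted from the minimum at the reactant end of the path. By bond order is meant the Wiberg bond order in the IAO basis.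

We look at Si6 and its distances to C7 and C2. In the calculation, at 24% of the stretch of the path in which the bonds change the electronic energy at B3LYP-D3(BJ)/def2-SVP in the gas phase is 30.1 kcal/mol above the minimum at the reactant end of the path, with Si6-C2 at 2.76 Å (bond order 0.04), Si6-C7 at 2.13 Å (0.59).

Do Si6-C7 and Si6-C2 change together or one after the other? Along the path Si6-C7 changes before Si6-C2. At what point along the stretch does each of them reach the middle of its change? Si6-C7 reaches half of its change at 37% of the stretch of the path in which the bonds change, and Si6-C2 reaches half of its change at 72% of that stretch. The path has a single stage.

Where does the transition state lie? The transition state comes at 56% of the stretch of the path in which the bonds change. How far have the bond changes come at that saddle point? Judged by how far the bond changes have come at the transition state, 51% on average (under 40% early, over 60% late), the transition state is central; the per cent of the stretch says where it lies on the way, which is another measure. Which of the two silicon bonds has moved on further there? At the transition state, Si6-C7 is further along than Si6-C2.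

How high is that saddle point? The calculation gives a barrier in electronic energy above the minimum at the reactant end of the path at B3LYP-D3(BJ)/def2-SVP in the gas phase that comes to 42.8 kcal/mol. Beside it stands a barrier in electronic energy above the minimum at the reactant end of the path at ωB97M-V/def2-TZVP//B3LYP-D3(BJ)/def2-SVP in the gas phase that comes to 42.7 kcal/mol.

We return to Si6 and its distances to C2 and C7. On the computed path, at 98% of the stretch of the path in which the bonds change the electronic energy at B3LYP-D3(BJ)/def2-SVP in the gas phase is 21.5 kcal/mol above the minimum at the reactant end of the path, with Si6-C2 at 2.00 Å (bond order 0.69), Si6-C7 at 2.92 Å (0.02). At 98% of that stretch the path is not yet at its end: the energy there lies 19.3 kcal/mol above the minimum at the product end of the path. The step comes with a 2.2 kcal/mol reaction energy in electronic energy between the minima at the two ends of the path at B3LYP-D3(BJ)/def2-SVP in the gas phase.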